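`C[B:7](C)[CH2:8]/[CH:2]=[CH:5]/OC(F)(F)F`

Notes to self on one boron move. B7-C5 and B7-C8 are the two bonds at stake in `C[B:7](C)[CH2:8]/[CH:2]=[CH:5]/OC(F)(F)F>>C[B:7](C)[C@H:5](OC(F)(F)F)[CH:2]=[CH2:8]`: B7-C5 forms and B7-C8 breaks. Three carbons, C8, C2 and C5, make up the allyl frame, and B7 travels from one end of that frame to the other. The boron keeps its two methyl groups on both sides of the arrow. C5 bears the trifluoromethoxy group and is drawn as a stereocentre in the product. C8-C2 rises to a double bond, and C2-C5 drops to a single bond.

The step drawn here, read from left to right, is a 1,3-borotropic shift of an allylboron compound.

How high is the saddle point between the two ends of this move? Once that number stands, where does it go as the bare electronic energy gives way to other kinds of energy? And from which starting point is it counted?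

What follows is electronic energy at ωB97M-V/def2-TZVP on geometries from B3LYP-D3(BJ)/def2-SVP in the gas phase wherever nothing else is named, with each barrier counted from the reactant at its lowest located minimum. The step starts from a barrier in electronic energy above the reactant at its lowest located minimum at ωB97M-V/def2-TZVP//B3LYP-D3(BJ)/def2-SVP in the gas phase that comes to 13.9 kcal/mol.

Zero-point energy comes in next: going from electronic energy to electronic energy with zero-point energy at B3LYP-D3(BJ)/def2-SVP in the gas phase moves the barrier, counted from the reactant at its lowest located minimum, by 0.9 kcal/mol, which counts as about the same. The step now has a barrier in electronic energy with zero-point energy above the reactant at its lowest located minimum at ωB97M-V/def2-TZVP//B3LYP-D3(BJ)/def2-SVP in the gas phase that comes to 14.8 kcal/mol.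

On to enthalpy, where going from electronic energy to enthalpy at B3LYP-D3(BJ)/def2-SVP in the gas phase moves the barrier, counted from the reactant at its lowest located minimum, by 0.2 kcal/mol, which counts as about the same. The step has a barrier in enthalpy above the reactant at its lowest located minimum at ωB97M-V/def2-TZVP//B3LYP-D3(BJ)/def2-SVP in the gas phase that comes to 13.7 kcal/mol.

Free energy is the next kind, and going from electronic energy to free energy (harmonic, 1 atm) at B3LYP-D3(BJ)/def2-SVP in the gas phase raises the barrier, counted from the reactant at its lowest located minimum, by 4.3 kcal/mol. The step stands at a barrier in free energy (harmonic, 1 atm) above the reactant at its lowest located minimum at ωB97M-V/def2-TZVP//B3LYP-D3(BJ)/def2-SVP in the gas phase that comes to 18.2 kcal/mol.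

The treatment of low modes after Grimme gives each vibration an entropy between that of a harmonic oscillator and that of a free rotor, closer to the rotor the softer the vibration, while zero-point energy and enthalpy stay harmonic. With this treatment, going from electronic energy to free energy (low modes after Grimme, 1 atm) at B3LYP-D3(BJ)/def2-SVP in the gas phase raises the barrier, counted from the reactant at its lowest located minimum, by 2.7 kcal/mol. The step has a barrier in free energy (low modes after Grimme, 1 atm) above the reactant at its lowest located minimum at ωB97M-V/def2-TZVP//B3LYP-D3(BJ)/def2-SVP in the gas phase that comes to 16.6 kcal/mol.

The standard state is the remaining choice. On the harmonic side, going from electronic energy to free energy (harmonic, 1 M) at B3LYP-D3(BJ)/def2-SVP in the gas phase raises the barrier, counted from the reactant at its lowest located minimum, by 4.3 kcal/mol. The step has a barrier in free energy (harmonic, 1 M) above the reactant at its lowest located minimum at ωB97M-V/def2-TZVP//B3LYP-D3(BJ)/def2-SVP in the gas phase that comes to 18.2 kcal/mol. With the Grimme treatment, going from electronic energy to free energy (low modes after Grimme, 1 M) at B3LYP-D3(BJ)/def2-SVP in the gas phase raises the barrier, counted from the reactant at its lowest located minimum, by 2.7 kcal/mol. Here the step has a barrier in free energy (low modes after Grimme, 1 M) above the reactant at its lowest located minimum at ωB97M-V/def2-TZVP//B3LYP-D3(BJ)/def2-SVP in the gas phase that comes to 16.6 kcal/mol.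

Now the zero of the count. The drawn reactant is one molecule, so there is no pair of partners to separate. The end of the path itself is a starting point of its own, and from there the step has a barrier in electronic energy above the minimum at the reactant end of the path at ωB97M-V/def2-TZVP//B3LYP-D3(BJ)/def2-SVP in the gas phase that comes to 13.9 kcal/mol.

Where does the step lead?

The step has a 0.4 kcal/mol reaction energy in electronic energy between the minima at the two ends of the path at B3LYP-D3(BJ)/def2-SVP in the gas phase.

The path ends with a 0.4 kcal/mol reaction energy in electronic energy between the minima at the two ends of the path at ωB97M-V/def2-TZVP//B3LYP-D3(BJ)/def2-SVP in the gas phase.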